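The bonds that have to change carry their atom labels in `CC(Cl)=[C:8]=[O:2].C[C:1](F)=[C:3]=O>>C/C(Cl)=[C:8]1\[O:2][C:3](=O)[C@:1]1(C)F`: C1-C8 forms, C3-O2 forms, C1-C3 drops to a single bond and C8-O2 drops to a single bond. The step drawn here, read from left to right, is a [2+2] cycloaddition of two ketenes to a 4-alkylidene beta-lactone (the diketene type).

The two reactants are best read one at a time. In `CC(Cl)=[C:8]=[O:2]` the central carbon C8 is doubly bonded to O2 on one side and, on the other, to the carbon that bears chlorine and a methyl group. In `C[C:1](F)=[C:3]=O` the central carbon is C3, which holds an oxygen of its own, and its other double bond runs to C1, which bears fluorine and a methyl group. Each new bond joins one reactant to the other: C1-C8 links the fluorine-bearing carbon to the central carbon of the chlorine-bearing ketene, and C3-O2 links the central carbon of the fluorine-bearing ketene to the oxygen of the other one.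

The product `C/C(Cl)=[C:8]1\[O:2][C:3](=O)[C@:1]1(C)F` holds a four-membered ring of three carbons and one oxygen. Around that ring, C3 keeps the oxygen it brought as a carbonyl group, C1 keeps fluorine and its methyl group, and C8 stays doubly bonded to the carbon with chlorine and a methyl group, outside the ring. O2 stays attached to C8 and C3 stays attached to C1, so all four labelled atoms are ring members. The drawing also marks C1 as a stereocentre and fixes the geometry of the double bond outside the ring.

The structures thus settle what must connect to what, and they leave several matters open. How high does the path climb? Where on it does the transition state lie? And do C1-C8 and C3-O2 change together or one after the other?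

Two conventions govern what comes next. Unless something else is named, an energy here is an electronic energy at B3LYP-D3(BJ)/def2-SVP in the gas phase, and a barrier is counted from the complex of the two partners. Bond orders are Wiberg bond orders in the IAO basis.

The two contacts to watch are the one between C1 and C8 and the one between C3 and O2, each read by its length and its bond order. 2% into the stretch of the path in which the bonds change, the electronic energy at B3LYP-D3(BJ)/def2-SVP in the gas phase stands at 10.5 kcal/mol above the complex of the two partners; C1-C8 is 2.51 Å long (bond order 0.09), C3-O2 is 2.69 Å long (0.02).

Where, then, is the transition state? The transition state lies at 29% of the stretch of the path in which the bonds change, and judged by how far the bond changes have come, the transition state is early. Which of the two new contacts has come further there? C1-C8 is further along than C3-O2 at the transition state. The lengths and bond orders at that place on the path are the next thing to read. 29% into the stretch of the path in which the bonds change, the electronic energy at B3LYP-D3(BJ)/def2-SVP in the gas phase stands at 16.4 kcal/mol above the complex of the two partners; C1-C8 is 2.01 Å long (bond order 0.38), C3-O2 is 2.43 Å long (0.10).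

How high is this saddle point? The calculation finds a 16.4 kcal/mol barrier in electronic energy above the complex of the two partners at B3LYP-D3(BJ)/def2-SVP in the gas phase. Beside it stands a 16.7 kcal/mol barrier in electronic energy above the complex of the two partners at ωB97M-V/def2-TZVP//B3LYP-D3(BJ)/def2-SVP in the gas phase.

The question of sequence comes next. Along the path C1-C8 changes before C3-O2. C1-C8 is half changed at 34% of the stretch of the path in which the bonds change, and C3-O2 is half changed at 62% of that stretch. In how many stages does the path run? The path runs in one stage.

One look remains, at the same two contacts at the limit of the stretch in which they change. 100% into the stretch of the path in which the bonds change, the electronic energy at B3LYP-D3(BJ)/def2-SVP in the gas phase stands at 26.2 kcal/mol below the complex of the two partners; C1-C8 is 1.52 Å long (bond order 0.93), C3-O2 is 1.42 Å long (0.92). At 100% of that stretch the path is not yet at its end: the energy there lies 15.3 kcal/mol above the minimum at the product end of the path. The step has a reaction energy in electronic energy between the minima at the two ends of the path at B3LYP-D3(BJ)/def2-SVP in the gas phase that comes to -41.5 kcal/mol.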